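What changes in this cycloaddition if the methoxy group on the furan ring is replaced by a bromine?

Let us start with the drawing of the methoxy member: `CO[c:6]1[cH:1][cH:3]o[cH:9]1.O=C(C(F)(F)F)[CH:5]=[CH2:4]>>CO[C:6]1=[CH:1][C@H:3]2O[C@@H:9]1[C@@H:5](C(=O)C(F)(F)F)[CH2:4]2`. The bromo member differs in one group: `Br[c:6]1[cH:1][cH:3]o[cH:9]1` takes the place of `CO[c:6]1[cH:1][cH:3]o[cH:9]1`, and the partner `[CH2:4]=[CH:5]C(=O)C(F)(F)F` stays the same. The varied group sits on C6. C6 receives no new bond, yet it is joined directly to C9, one of the two ring carbons that do. The other is C3, across the ring oxygen from C9. The partner offers C4 and C5, the two carbons of its double bond, and C5 carries the trifluoromethyl ketone. So C3-C4 and C9-C5 form, C4-C5 drops to a single bond and C1-C6 rises to a double bond.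

What would one expect from these structures alone? The forecaster reasoned that a methoxy group on C6 would push electron density into the ring and bring its occupied frontier orbital nearer the empty orbital of the partner. It thought that this should ease the cycloaddition. It reasoned that a bromine would do little for the ring and might make it slightly less nucleophilic. The forecaster expected the methoxy member to have the lower barrier, and it guessed a size for the gap to the bromo member.

For the energies, the level is ωB97M-V/def2-TZVP//B3LYP-D3(BJ)/def2-SVP in the gas phase and the energies are given in electronic energy, unless something else is named; a barrier is counted from the separated molecules. The blind forecast that the methoxy member would have the lower barrier holds: the barrier in electronic energy above the separated molecules at ωB97M-V/def2-TZVP//B3LYP-D3(BJ)/def2-SVP in the gas phase for the bromo member, 13.0 kcal/mol, is higher than that for the methoxy member, 8.7 kcal/mol. From the methoxy member to the bromo member, the barrier in electronic energy above the separated molecules at ωB97M-V/def2-TZVP//B3LYP-D3(BJ)/def2-SVP in the gas phase of the bromo member lies 4.3 kcal/mol above that of the methoxy member. On the size of that gap, the blind forecast of 2.5 kcal/mol for the gap by which the methoxy member would lie below the other, both barriers taken in electronic energy above the separated molecules at ωB97M-V/def2-TZVP//B3LYP-D3(BJ)/def2-SVP in the gas phase, came out 1.8 kcal/mol too small, which counts as a hit.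

Now to the two transition states, starting beside the change. C9 stands next to C6, and C9-C5 forms there. C9-C5 at the transition state of the methoxy member, 2.66 Å, is longer than that bond at the transition state of the bromo member, 2.60 Å. Across the ring oxygen, C3-C4 forms in the same step. C3-C4 at the transition state of the methoxy member, 1.93 Å, is longer than that bond at the transition state of the bromo member, 1.88 Å.

Inside each member, how do the two new bonds compare? By bond order is meant the Wiberg bond order in the IAO basis, at B3LYP-D3(BJ)/def2-SVP. At the transition state of the methoxy member, C9-C5 is less advanced than C3-C4, and at the transition state of the bromo member, C3-C4 is further along than C9-C5. Across the pair, the two members are about the same in the mean share of their change in bond order that the two forming bonds have made and the synchronicity, all at the transition state.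

The step ends at the bridged products, `COC1=C[C@@H]2C[C@H](C(=O)C(F)(F)F)[C@H]1O2` and `O=C([C@H]1C[C@H]2C=C(Br)[C@@H]1O2)C(F)(F)F`. For the energy of the whole step, the reaction energy in electronic energy between the separate, relaxed molecules of the two sides at ωB97M-V/def2-TZVP//B3LYP-D3(BJ)/def2-SVP in the gas phase for the bromo member, -17.0 kcal/mol, is higher than that for the methoxy member, -21.6 kcal/mol. For a second look at the two barriers, the barrier in electronic energy above the separated molecules at B3LYP-D3(BJ)/def2-SVP in the gas phase for the methoxy member, 1.9 kcal/mol, is lower than that for the bromo member, 7.5 kcal/mol.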